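In `COc1ccc([N:6]=[N+:3]=[N-:7])cc1.O=[N+]([O-])[CH:8]=[CH2:1]>>COc1ccc([N:6]2[N:3]=[N:7][CH2:1][C@H:8]2[N+](=O)[O-])cc1`, two bonds have to be made: N6-C8 and N7-C1. The drawn double bonds also have to give way: N6-N3 drops to a single bond, and C8-C1 drops to a single bond. As drawn, from left to right, this step is a 1,3-dipolar cycloaddition of an azide to an alkene. The product carries a five-membered ring of N6, N3, N7, C1 and C8, with the nitro group on C8 and the methoxy-substituted aryl ring on N6.

A careful reader asks what has to be known before any one figure for this step means anything. How high does the path climb? From what starting point is that climb counted? And in which kind of energy? To fix those terms, unless something else is named, an energy here is an electronic energy at ωB97M-V/def2-TZVP on geometries from B3LYP-D3(BJ)/def2-SVP in the gas phase and a barrier is counted from the separated molecules. The calculation arrives at a 15.2 kcal/mol barrier at ωB97M-V/def2-TZVP//B3LYP-D3(BJ)/def2-SVP in the gas phase, in electronic energy, above the separated molecules.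

What becomes of that figure once zero-point energy is counted? The same saddle point then has a 16.4 kcal/mol barrier at ωB97M-V/def2-TZVP//B3LYP-D3(BJ)/def2-SVP in the gas phase, in electronic energy with zero-point energy, above the separated molecules. Enthalpy is the next kind to test, and it brings a 15.8 kcal/mol barrier at ωB97M-V/def2-TZVP//B3LYP-D3(BJ)/def2-SVP in the gas phase, in enthalpy, above the separated molecules. Free energy is the next question, and here the calculation has a 29.3 kcal/mol barrier at ωB97M-V/def2-TZVP//B3LYP-D3(BJ)/def2-SVP in the gas phase, in free energy (harmonic, 1 atm), above the separated molecules. What about the treatment of the low modes? Handled after Grimme, they give a 30.2 kcal/mol barrier at ωB97M-V/def2-TZVP//B3LYP-D3(BJ)/def2-SVP in the gas phase, in free energy (low modes after Grimme, 1 atm), above the separated molecules.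

One assumption behind a free energy still needs checking. The standard state of a free energy for dissolved molecules is the reference concentration at which each species is counted. With that choice made, the harmonic treatment gives a 27.4 kcal/mol barrier at ωB97M-V/def2-TZVP//B3LYP-D3(BJ)/def2-SVP in the gas phase, in free energy (harmonic, 1 M), above the separated molecules. Its counterpart with the Grimme treatment is a 28.3 kcal/mol barrier at ωB97M-V/def2-TZVP//B3LYP-D3(BJ)/def2-SVP in the gas phase, in free energy (low modes after Grimme, 1 M), above the separated molecules.

What do other levels make of the same structures? With the saddle point and the minima on both sides kept as optimised at B3LYP-D3(BJ)/def2-SVP, the barrier in electronic energy above the separated molecules in the gas phase comes to 8.6 kcal/mol at B3LYP-D3(BJ)/def2-SVP, 8.3 kcal/mol at PBE0-D3(BJ)/def2-SVP, 14.4 kcal/mol at ωB97X-D/6-311+G(d,p) and 15.2 kcal/mol at ωB97M-V/def2-TZVP. How far does each stand from the level that supplied the geometries? With B3LYP-D3(BJ)/def2-SVP as the reference, PBE0-D3(BJ)/def2-SVP//B3LYP-D3(BJ)/def2-SVP moves the barrier, counted from the separated molecules, by no more than 0.3 kcal/mol, in electronic energy in the gas phase: the two values count as about the same. For the remaining comparison, with B3LYP-D3(BJ)/def2-SVP as the reference, ωB97X-D/6-311+G(d,p)//B3LYP-D3(BJ)/def2-SVP gives a barrier, counted from the separated molecules, that is 5.8 kcal/mol higher, in electronic energy in the gas phase.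

Where does the step lead once the ring has closed? The calculation reports a reaction energy of -21.5 kcal/mol at B3LYP-D3(BJ)/def2-SVP in the gas phase, in electronic energy, between the minima at the two ends of the path. The step shows a reaction energy of -26.8 kcal/mol at ωB97M-V/def2-TZVP//B3LYP-D3(BJ)/def2-SVP in the gas phase, in electronic energy, between the minima at the two ends of the path.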